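The bonds to be made and broken are read from the labels of the reaction `COC[NH2+:4][BH3-:8].C[C:6](C(F)(F)F)=[O:5]>>COC[NH:4][BH2:8].C[C@@H:6](C(F)(F)F)[OH:5]`. The step drawn here, read from left to right, is a transfer of two hydrogens from an amine borane to a carbonyl group. On the product side, H4-O5 and H8-C6 are new bonds, H4-N4 and B8-H8 are gone, and C6-O5 drops to a single bond. The left side holds two molecules. In the amine borane `[BH3-:8][NH2+:4]COC`, N4 is bonded to B8 and bears a formal positive charge, while B8 bears a formal negative charge. Besides H4, N4 carries a second hydrogen and a methoxymethyl group, attached through its methylene carbon; besides H8, B8 carries two hydrogens. The ketone `C[C:6](=[O:5])C(F)(F)F` has O5 as its carbonyl oxygen and C6 as its carbonyl carbon, and C6 bears a methyl group and a trifluoromethyl group. The right side also holds two molecules. The uncharged `[BH2:8][NH:4]COC` has one hydrogen and the methoxymethyl group on N4, and two hydrogens on B8. In the alcohol `C[C@H:6]([OH:5])C(F)(F)F`, O5 is the hydroxyl oxygen and carries the former H4. C6 carries the methyl group, the trifluoromethyl group, the former H8 and O5; these four different substituents make it a stereocentre, drawn as a single enantiomer. By reaction energy is meant the difference between the separate, relaxed molecules of the two sides; all energies are electronic energies in the gas phase; only the level of the energy changes: the geometries are those of B3LYP-D3(BJ)/def2-SVP. This step's reaction energy reads -30.9 kcal/mol at M06-2X/def2-TZVP and -28.2 kcal/mol at ωB97M-V/def2-TZVP; the shift is +2.7 kcal/mol. For this class (296 counted steps), the median shift is +2.3 kcal/mol and eight of ten fall between +2.0 kcal/mol and +2.7 kcal/mol; this step, one of those counted, lies at the upper end of that span. For a further step in this class, the class's rule gives its reaction energy at ωB97M-V/def2-TZVP as the one at M06-2X/def2-TZVP plus 2.3 kcal/mol, usually to within 0.4 kcal/mol, as far as that span reaches from the median; it is the shift's spread that the margin measures: how near either level comes to the true value is another matter. Applied to this step, the rule turns -30.9 kcal/mol into -28.6 kcal/mol (plus 2.3 kcal/mol), where ωB97M-V/def2-TZVP gives -28.2 kcal/mol, a gap of 0.4 kcal/mol, inside the margin.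

How often such an estimate holds was counted on some computed cases of the class; for further cases it may hold less often.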